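`C[C:1](C#N)=[N+:2]=[N-:3].COC(=O)[C:9]#[N:4]`

Start with the ring of five reacting atoms in which the bonds change at the saddle point: C1, N2, N3, N4 and C9. Which molecule brings which of them? Here is the step as drawn: `C[C:1](C#N)=[N+:2]=[N-:3].COC(=O)[C:9]#[N:4]>>COC(=O)[C:9]1=[N:4][N:3]=[N:2][C@@:1]1(C)C#N`. The step drawn here, read from left to right, is a 1,3-dipolar cycloaddition of a diazo compound to a nitrile.

Read the left-hand side with me. The diazo compound supplies three of these atoms in a row: C1, N2 and N3. C1 is the diazo carbon, doubly bonded to N2. N2 carries a formal positive charge, and N3, at the end of the chain, carries a formal negative charge. The nitrile supplies the other two atoms, C9 and N4, joined by a triple bond.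

What sits on these atoms? C1 bears a methyl group and a cyano group, and it has no hydrogen. C9 bears the ester group, a methyl ester attached through its carbonyl carbon. N2, N3 and N4 bear no substituent at all. You now have two carbon-nitrogen triple bonds on the left, so take care to tell them apart: the one between C9 and N4 is the reacting one, and the cyano group on C1 keeps its triple bond in the product as drawn. The ester group also stands unchanged on C9.

What must change to reach the right-hand side? Two bonds form: C1-C9 joins the two carbons, and N3-N4 joins the two nitrogen ends. C1-N2 drops to a single bond. C9-N4 drops to a double bond. N2-N3 is drawn as a double bond on both sides of the arrow. Nothing is lost in the drawing, since every atom of both molecules stands in the product.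

Now walk round the product. C9 is doubly bonded to N4, N4 singly to N3, N3 doubly to N2, N2 singly to C1, and C1 singly to C9, so a ring closes. C1 has four different neighbours: N2, C9, the methyl group and the cyano group. The formal charges are gone.

How far have the two new bonds come at the saddle point, and where does this step stand among its like?

Counted from the complex of the two partners, the energies are electronic, at B3LYP-D3(BJ)/def2-SVP in the gas phase; how far a bond has come is measured by the share made of its change in Wiberg bond order from end to end of the path. The barrier comes to 23.6 kcal/mol, the reaction energy to +1.1 kcal/mol. The saddle point has C1-C9 at 2.00 Å (bond order 0.43) and N3-N4 at 2.25 Å (bond order 0.29). On the mean the two forming bonds have come 36% of their way at the saddle point; the 53 steps of its class computed alike show a median of 33%, eight of ten between 28% and 37%: this step lies at the upper edge of that span, within a point of its end. Of these steps the half with a reaction energy of -10.0 kcal/mol or under has its saddle points at a median of 31%, the other half at 36%: in this class the bonds have come less far at the saddle points of the more downhill steps; this step is of the less downhill half. Three classes, computed alike and ordered by their median reaction energies, each with that median and, behind it, the median of how far the bonds have come at its saddle points: 222 steps of the kind a Curtius rearrangement: -47.6 kcal/mol, 34%; 59 steps of the kind a 1,3-shift of boron from carbon to oxygen in an alpha-boryl ketone: -13.4 kcal/mol, 52%; this step's own class, 53 steps: -10.0 kcal/mol, 33%. Over the steps of this step's class the bond in C1-C9's place is the further along at the saddle point in 55 of every 100, the one in N3-N4's place in 0; in 45 the two are level or no call can be made; in this step C1-C9 is the further along. In this step's class the bonds have come within 5 points of the class's median in eight of ten or more of the steps: so much to allow for on a next step of the class; less far the more downhill that next step is. B3LYP-D3(BJ)/def2-SVP puts this step's reaction energy too high: on the same geometries ωB97M-V/def2-TZVP gives -6.5 kcal/mol. In electronic energy the step is therefore downhill, not uphill. At ωB97M-V/def2-TZVP the median reaction energy for this step's class would be about -15 kcal/mol in place of -10.0 kcal/mol. At ωB97M-V/def2-TZVP the median reaction energy for the Curtius rearrangement would be about -56 kcal/mol in place of -47.6 kcal/mol.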